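When I look at a structure like this, I start with what sits around the atoms that have to react. Take the tert-butyl compound `CC(C)(C)c1ccc[nH:3][c:9]1=[O:5]` with one molecule of water, `O`, beside it. The ring nitrogen N3 carries the hydrogen H3. Its neighbour C9 bears O5 as a carbonyl oxygen, and on the other side of C9 is the ring carbon that holds the tert-butyl group.

The whole change as drawn is `CC(C)(C)c1ccc[nH:3][c:9]1=[O:5].[OH2:6]>>CC(C)(C)c1ccc[n:3][c:9]1[OH:5].[OH2:6]`. Two bonds break, H3-N3 and O6-H6, and two form, H3-O6 and O5-H6. C9-O5 drops to a single bond. The ring ends up as `CC(C)(C)c1ccc[n:3][c:9]1[OH:5]`, with a hydroxy group on C9 and a bare nitrogen at N3, and the water molecule has H3 where it used to have H6.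

Every member has a ring of six atoms, and every member goes through this same exchange of hydrogens. What differs is the one group on the ring carbon next to C9. The trifluoromethyl compound `O=c1[nH]cccc1C(F)(F)F`, the methoxy compound `COc1ccc[nH]c1=O`, the nitro compound `O=c1[nH]cccc1[N+](=O)[O-]` and the acetyl compound `CC(=O)c1ccc[nH]c1=O` all carry their group in that place.

I would sort them by the atom that joins the group to the ring. The tert-butyl, trifluoromethyl and acetyl groups join through carbon, the methoxy group through oxygen and the nitro group through nitrogen. Within the carbon set, the joining carbon holds three methyl groups in one case, three fluorines in another, and a double-bonded oxygen and a methyl group in the third. The acetyl and nitro groups both have an oxygen double-bonded to the joining atom, and the nitro group alone carries formal charges.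

That leaves some practical questions. How high is the barrier to this exchange, and how much does it move when the group changes? What does the reaction energy do across the same compounds? And how far has each hydrogen travelled at the top of the climb?

Unless something else is named, an energy here is an electronic energy at ωB97M-V/def2-TZVP on geometries from B3LYP-D3(BJ)/ma-def2-SVP (with p functions on hydrogen) in a conductor-like polarizable continuum model of water, and a barrier is counted from the separated molecules; the geometries were optimised in that medium too. The calculation puts the compound we began with at a barrier of 10.7 kcal/mol in electronic energy above the separated molecules at ωB97M-V/def2-TZVP//B3LYP-D3(BJ)/ma-def2-SVP (with p functions on hydrogen) in a conductor-like polarizable continuum model of water for the tert-butyl member. Set side by side, the barrier in electronic energy above the separated molecules at ωB97M-V/def2-TZVP//B3LYP-D3(BJ)/ma-def2-SVP (with p functions on hydrogen) in a conductor-like polarizable continuum model of water for the trifluoromethyl member, 11.7 kcal/mol, and that for the methoxy member, 11.9 kcal/mol, are about the same. Turning to the nitro compound and the acetyl compound, the barrier in electronic energy above the separated molecules at ωB97M-V/def2-TZVP//B3LYP-D3(BJ)/ma-def2-SVP (with p functions on hydrogen) in a conductor-like polarizable continuum model of water for the nitro member, 11.4 kcal/mol, and that for the acetyl member, 11.6 kcal/mol, are about the same. The computed spread is a range of 1.2 kcal/mol between the lowest and the highest value of the barrier in electronic energy above the separated molecules at ωB97M-V/def2-TZVP//B3LYP-D3(BJ)/ma-def2-SVP (with p functions on hydrogen) in a conductor-like polarizable continuum model of water in the series.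

Now the reaction energy, one quantity at a time. In rising order of the reaction energy in electronic energy between the separate, relaxed molecules of the two sides at ωB97M-V/def2-TZVP//B3LYP-D3(BJ)/ma-def2-SVP (with p functions on hydrogen) in a conductor-like polarizable continuum model of water: the acetyl member, 1.2 kcal/mol; the nitro member, 3.1 kcal/mol; the tert-butyl member, 4.9 kcal/mol, and the methoxy member, 5.1 kcal/mol, and the trifluoromethyl member, 5.7 kcal/mol, about the same.

Next comes the transition state itself. The bond orders are of Wiberg's kind, in the IAO basis, at B3LYP-D3(BJ)/ma-def2-SVP (with p functions on hydrogen). For its place on the path, the calculation finds that the transition state is central in all five members.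

How far has H3 got from the ring nitrogen? In rising order of the share of its change in bond order that H3-N3 has made at the transition state: the tert-butyl member, 41%, and the methoxy member, 42%, about the same; the acetyl member, 51%; the trifluoromethyl member, 61%, and the nitro member, 65%, about the same. And how far has it got toward the water oxygen? In rising order of the share of its change in bond order that H3-O6 has made at the transition state: the tert-butyl member, 43%, and the methoxy member, 44%, about the same; the acetyl member, 52%; the trifluoromethyl member, 61%, and the nitro member, 65%, about the same.

Then the other hydrogen, H6, on its way from the water to the carbonyl oxygen. In rising order of the share of its change in bond order that O6-H6 has made at the transition state: the nitro member, 38%, and the trifluoromethyl member, 42%, about the same; the acetyl member, 55%; the methoxy member, 67%, and the tert-butyl member, 71%, about the same. At the receiving end, in rising order of the share of its change in bond order that O5-H6 has made at the transition state: the nitro member, 39%, and the trifluoromethyl member, 43%, about the same; the acetyl member, 57%; the methoxy member, 69%, and the tert-butyl member, 73%, about the same.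

The two bonds that break can also be set against each other inside one compound. At the transition state of the tert-butyl member, O6-H6 is further along than H3-N3, and at the transition state of the nitro member, O6-H6 is less advanced than H3-N3. At the transition state of the acetyl member, O6-H6 and H3-N3 are about equally far along.

How evenly do the bonds change in each compound? In rising order of the synchronicity at the transition state: the nitro member, 0.83, and the tert-butyl member, 0.83, and the methoxy member, 0.85, and the trifluoromethyl member, 0.88, about the same; the acetyl member, 0.98.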